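Question: how does dihydrogen add across the ends of the azadiene `C=C/N=C/C`, where on the path does the transition state lie, and how high is the barrier?

Start from the structures as drawn. In `C/[CH:3]=[N:9]/[CH:4]=[CH2:5]` a chain of four atoms runs C3, N9, C4, C5. C3 carries a methyl group and a hydrogen and is doubly bonded to N9. N9 is singly bonded to C4, and C4 is doubly bonded to the terminal methylene carbon C5. The other partner is `[H][H]`, in which Ha is joined to Hb. In the product `C[CH2:3]/[N:9]=[CH:4]\[CH3:5]` the carbon C3 has taken up Ha and the carbon C5 has taken up Hb. Two bonds form, C3-Ha and C5-Hb, and one breaks, Ha-Hb. C3-N9 drops to a single bond, C4-N9 rises to a double bond, and C5-C4 drops to a single bond. At the transition state the reacting atoms form a ring of six atoms.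

What would one say from the structures alone? The forecaster reasoned that six electrons move around a closed loop in one pericyclic motion, so the path should run through a single stage. It reasoned that the bond of dihydrogen is strong and nonpolar, and it expected a high barrier for that reason. The forecaster argued that the lone pair on N9 pushes toward C4 and on to C5 (a mistake for the planar diene, where that lone pair is orthogonal to the π system), so that C5 should be the electron-rich end and C3 the electron-poor one. It therefore expected C5 to take Hb as a proton first, and it expected Ha to close on C3 as a hydride afterwards. The forecaster pictured the transition state roughly midway along the path.

Now follow the computed path from the reactant end. The conventions come once: the level is B3LYP-D3(BJ)/def2-SVP in the gas phase and the energies are given in electronic energy, unless something else is named; a barrier is counted from the complex of the two partners, and the bond orders are of Wiberg's kind, in the IAO basis. The thing to look at near the start is how the two hydrogens stand relative to the two chain ends: 1% into the stretch of the path in which the bonds change, the electronic energy at B3LYP-D3(BJ)/def2-SVP in the gas phase stands at 14.0 kcal/mol above the complex of the two partners; C5-Hb is 2.12 Å long (bond order 0.05), C3-Ha is 2.17 Å long (0.04), Ha-Hb is 0.79 Å long (0.93).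

Next comes the top of the path. For the climb the calculation gives a barrier in electronic energy above the complex of the two partners at B3LYP-D3(BJ)/def2-SVP in the gas phase that comes to 26.5 kcal/mol. A single-point energy on the same geometries yields a barrier in electronic energy above the complex of the two partners at ωB97M-V/def2-TZVP//B3LYP-D3(BJ)/def2-SVP in the gas phase that comes to 30.9 kcal/mol. On the height, the blind forecast of 40.0 kcal/mol for the barrier in electronic energy above the complex of the two partners at B3LYP-D3(BJ)/def2-SVP in the gas phase was 13.5 kcal/mol too high.

Where is this top? The transition state comes at 53% of the stretch of the path in which the bonds change. As to its position, the blind forecast that the transition state would be central does not hold: judged by how far the bond changes have come, the transition state is early.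

Beyond the top, look at the same three distances again, and at what remains between Ha and Hb: 75% into the stretch of the path in which the bonds change, the electronic energy at B3LYP-D3(BJ)/def2-SVP in the gas phase stands at 17.6 kcal/mol above the complex of the two partners; C5-Hb is 1.40 Å long (bond order 0.65), C3-Ha is 1.43 Å long (0.63), Ha-Hb is 1.15 Å long (0.25).

Do the two new bonds to carbon change one after the other? C5-Hb reaches half of its change at 64% of the stretch of the path in which the bonds change, and C3-Ha reaches half of its change at 65% of that stretch. The sequence: the blind forecast that C5-Hb would change before C3-Ha along the path does not hold: along the path C5-Hb and C3-Ha change together.

The forecast that the path would run in one stage holds: the path runs in one stage.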